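On seeing the two structures, the forecaster thought that the chlorine on the terminal carbon should make the dipole electrophilic. The reaction as drawn is `Cl[C:4]#[N+:6][N-:5]c1ccccc1.c1coc([C:3]#[CH:9])c1>>Cl[c:4]1[n:6][n:5](-c2ccccc2)[c:3](-c2ccco2)[cH:9]1`. As drawn, from left to right, this step is a 1,3-dipolar cycloaddition of a nitrile imine to an alkyne. Partner A is `Cl[C:4]#[N+:6][N-:5]c1ccccc1`, which bears C4, N5 and N6, and partner B is `[CH:9]#[C:3]c1ccco1`, which bears C3 and C9. In partner A, C4 bears the chlorine, N6 stands between C4 and N5, and N5 bears the phenyl group. In partner B, C3 bears the furan ring, and C9 is the terminal carbon of the triple bond and carries its one hydrogen. The product is a five-membered ring of C4, N6, N5, C3 and C9, with the chlorine still on C4, the phenyl group still on N5 and the furan ring still on C3. C4-C9 and N5-C3 are its two new bonds.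

The forecaster expected the alkyne to be mildly electron-rich through conjugation with the furan ring. It reasoned that the carbon end of the dipole should be the part reaching for the alkyne. C9 was thought to be the more exposed and more nucleophilic alkyne carbon, so C4-C9 should be the shorter of the two forming bonds at the transition state. The forecaster judged that N5-C3 should be electronically less favoured, and it reasoned that this bond between a phenyl-bearing nitrogen and a furyl-bearing carbon should be longer. The forecaster expected a strongly exothermic step, and it concluded that the transition state should be early. Both forming bonds should then still be long, and the triple bonds should be only slightly bent. For the barrier, the forecaster reasoned from a chlorine-activated dipole and a conjugated alkyne. It thought that the nitrogen end should push the height up.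

Now the calculation. The path between the two ends comes next, and the path has a single stage. Heights need a reference: energies are given in electronic energy with zero-point energy at ωB97M-V/def2-TZVP//B3LYP-D3(BJ)/def2-SVP in the gas phase, unless something else is named, and a barrier is counted from the separated molecules. How high is the climb? On the geometries optimised at B3LYP-D3(BJ)/def2-SVP, the saddle point's and those of the minima on both sides, the barrier in electronic energy with zero-point energy above the separated molecules in the gas phase comes to 3.1 kcal/mol at ωB97X-D/6-311+G(d,p), 2.7 kcal/mol at ωB97X-D/def2-SVP and 4.0 kcal/mol at ωB97M-V/def2-TZVP. The blind forecast of 12.0 kcal/mol for the barrier in electronic energy with zero-point energy above the separated molecules at ωB97M-V/def2-TZVP//B3LYP-D3(BJ)/def2-SVP in the gas phase lies 8.0 kcal/mol over the calculated value. Across the step as drawn, the calculation arrives at a reaction energy in electronic energy with zero-point energy between the separate, relaxed molecules of the two sides at ωB97M-V/def2-TZVP//B3LYP-D3(BJ)/def2-SVP in the gas phase that comes to -111.3 kcal/mol.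

Reaching the saddle point costs each partner a change of shape. The electronic distortion energy of partner B at B3LYP-D3(BJ)/def2-SVP in the gas phase, 2.8 kcal/mol, is smaller than that of partner A, 6.0 kcal/mol. Against that cost stands an electronic interaction energy of -9.6 kcal/mol between the two distorted partners at the transition state at B3LYP-D3(BJ)/def2-SVP in the gas phase. The frontier orbitals of the separated partners come next. Partner B contributes the HOMO of partner B at -6.2 eV at B3LYP-D3(BJ)/def2-SVP, and partner A contributes the LUMO of partner A at -2.4 eV at B3LYP-D3(BJ)/def2-SVP. The opposite pairing uses the HOMO of partner A at -6.1 eV at B3LYP-D3(BJ)/def2-SVP and the LUMO of partner B at -0.9 eV at B3LYP-D3(BJ)/def2-SVP. The gap from the HOMO of partner B to the LUMO of partner A at B3LYP-D3(BJ)/def2-SVP, 3.8 eV, is smaller than the gap from the HOMO of partner A to the LUMO of partner B at B3LYP-D3(BJ)/def2-SVP, 5.2 eV.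

The geometry of the saddle point comes next, with the five reacting atoms in a ring. For the carbon-carbon contact, the optimised structure has C4-C9 at 2.34 Å at the transition state. The forecast of 2.20 Å for C4-C9 is 0.14 Å shorter than the calculated value and counts as a hit. For the nitrogen end, the saddle point has N5-C3 at 2.71 Å. The forecast of 2.45 Å for N5-C3 is 0.26 Å shorter than the calculated value. In the finished ring stand C4-C9 at 1.41 Å at the product end of the path and N5-C3 at 1.38 Å.

The charges are IAO charges and the bond orders are of Wiberg's kind, in the IAO basis, at B3LYP-D3(BJ)/def2-SVP. How far have the bonds come at the saddle point? The forming pair shows C4-C9 with a bond order of 0.20 at the transition state and N5-C3 with a bond order of 0.09. In the old frame of the two molecules stand C9-C3 with a bond order of 2.61, C4-N6 with a bond order of 1.99 and N6-N5 with a bond order of 1.45. C4-C9 has covered 15% of the way to its product bond order, and N5-C3 has covered 8% of the way to its product bond order. On average the two forming bonds stand at 11% of their change in bond order. As for the sequence, along the path C4-C9 changes before N5-C3. The blind forecast that the transition state would be early holds: the transition state is early.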